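Two bonds have to be made in the step `C[C:3]#[N+:7][N-:9]c1ccccc1.CC(=O)[C:8]#[CH:1]>>CC(=O)[c:8]1[n:9](-c2ccccc2)[n:7][c:3](C)[cH:1]1`: C3-C1 and N9-C8. The drawing marks no bond that has to break outright; what it shows are two triple bonds, C3-N7 and C1-C8, that stand on the left and lie inside a ring on the right. One partner, `C[C:3]#[N+:7][N-:9]c1ccccc1`, is built around a chain of three atoms: C3, which bears a methyl group; N7, with a formal positive charge; and N9, with a formal negative charge and a phenyl group. The other partner, `[CH:1]#[C:8]C(C)=O`, carries a hydrogen on C1 and an acetyl group on C8. C3 and N9 are the two ends of the chain, and C1 and C8 are the two ends of the triple bond. C3 pairs with C1 and N9 pairs with C8, so the chain and the triple bond close up into a ring through N7. N7 gains no new partner in the drawing, and each substituent stays on its atom. The product, `CC(=O)[c:8]1[cH:1][c:3](C)[n:7][n:9]1-c1ccccc1`, holds a five-membered ring with two neighbouring nitrogen atoms. In it, C8 with its acetyl group is the neighbour of N9 with its phenyl group, and C1 with its hydrogen is the neighbour of C3 with its methyl group.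

The step drawn here, read from left to right, is a 1,3-dipolar cycloaddition of a nitrile imine to an alkyne.

The level is B3LYP-D3(BJ)/def2-SVP in the gas phase and the energies are given in electronic energy, unless something else is named; a barrier is counted from the complex of the two partners. Bond orders are Wiberg bond orders in the IAO basis.

Where on the path does the transition state lie? The transition state lies at 11% of the stretch of the path in which the bonds change. How high does it stand? The calculation finds a barrier of 4.0 kcal/mol above the complex of the two partners, in electronic energy at B3LYP-D3(BJ)/def2-SVP in the gas phase, and beside it stands a barrier of 6.7 kcal/mol above the complex of the two partners, in electronic energy at ωB97M-V/def2-TZVP//B3LYP-D3(BJ)/def2-SVP in the gas phase. How far have the two forming bonds come at that saddle point? Early or late is judged here by the bond orders: on average the two forming bonds have come 11% of their way at the transition state (early under 40%, late over 60%), which makes it early; the place on the way, in per cent of the stretch, is a second measure.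

Do C3-C1 and N9-C8 form together or one after the other? Along the path N9-C8 lags behind C3-C1. Along the path the bonds change in one stage. In figures, C3-C1 reaches half of its change at 30% of the stretch of the path in which the bonds change, and N9-C8 reaches half of its change at 63% of that stretch.

The atoms to watch along the path are C3 and C1 beside N9 and C8: at 51% of the stretch of the path in which the bonds change the electronic energy at B3LYP-D3(BJ)/def2-SVP in the gas phase is 25.0 kcal/mol below the complex of the two partners, with C3-C1 at 1.52 Å (bond order 1.00), N9-C8 at 2.30 Å (0.42). Turning to the pair N9 and C8, at 98% of that stretch the energy is -83.2 kcal/mol, with C3-C1 at 1.44 Å (bond order 1.24), N9-C8 at 1.40 Å (1.17). At 98% of that stretch the path is not yet at its end: the energy there lies 18.8 kcal/mol above the minimum at the product end of the path. For the step as a whole, the calculation gives a reaction energy of -102.0 kcal/mol between the minima at the two ends of the path, in electronic energy at B3LYP-D3(BJ)/def2-SVP in the gas phase.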